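`CO[B:6](OC)[CH2:5]/[CH:1]=[CH:3]\C.FC[CH:4]=[O:7]`

Six atoms make up the ring in which the bonds change, taken in order C5, C1, C3, C4, O7 and B6, with B6 joined back to C5, in the reaction `CO[B:6](OC)[CH2:5]/[CH:1]=[CH:3]\C.FC[CH:4]=[O:7]>>CO[B:6](OC)[O:7][C@@H:4](CF)[C@H:3](C)[CH:1]=[CH2:5]`. At the saddle point this ring has the boat shape. The boron partner is dimethyl crotylboronate: B6 bears two methoxy groups and the methylene carbon C5, and C5 is joined to C1, which is double-bonded to C3. C3 carries a methyl group, drawn cis to C5 across that double bond. The other partner is fluoroacetaldehyde, in which the aldehyde carbon C4 is double-bonded to O7 and carries a hydrogen and a fluoromethyl group. In the same step C3-C4 forms and B6-O7 forms, while C5-B6 breaks. C3-C1 drops to a single bond, C1-C5 rises to a double bond, and O7-C4 drops to a single bond. The product is a borate ester in which C3 and C4 are adjacent stereocentres, C1 and C5 make up a terminal vinyl group on C3, and B6 bears three oxygen atoms. We have computed 37 reactions of this reaction's class ourselves and counted them into a card (a summary in numbers, counted over reactions of one class); as drawn, each of them is an allylboration of an aldehyde; all of them pair 2-allyl-1,3,2-dioxaborolane with an aliphatic aldehyde, or a dimethyl allylic boronate with an aliphatic aldehyde or oxazole-2-carbaldehyde; where a reaction has more than one path, the card counts the one that passes through a boat-shaped saddle point. All energies here are electronic, at ωB97M-V/def2-TZVP//B3LYP-D3(BJ)/def2-SVP in the gas phase, and a barrier is measured from the separated molecules. The card's barriers have a median of 11.7 kcal/mol; eight of ten lie between 9.1 kcal/mol and 14.3 kcal/mol. The card's test on itself: each member is left out in turn and given the median of the others; the mean absolute error is 1.8 kcal/mol, and 62% of the estimates lie within two kcal/mol. The other members' median gives this reaction 11.7 kcal/mol. 9.2 kcal/mol is the barrier from this reaction's own calculation. Of the card's barriers eight in ten fill a range, and this one lies at its lower edge, within 0.1 kcal/mol of that end. The estimate missed by 2.5 kcal/mol, too high; that is larger than the card's mean error of 1.8 kcal/mol. At the saddle point, for C3-C4 the card's middle eight tenths run from 2.22 Å to 2.38 Å, the card's estimate is 2.28 Å, the calculated length 2.25 Å; for B6-O7 the card's middle eight tenths run from 1.52 Å to 1.62 Å, the card's estimate is 1.56 Å, the calculated length 1.57 Å; for C5-B6 the card's middle eight tenths run from 1.72 Å to 1.81 Å, the card's estimate is 1.77 Å, the calculated length 1.77 Å.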